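You have the same two starting structures on all four paths: `[CH2:8]=[CH:1][C:4](=[CH2:9])C` and `[O:3]=[CH:6]Cc1ccncc1`. What differs between the paths? One difference is which end of the diene meets which atom of the carbonyl group. Look at the diene: C4 carries the methyl group and is joined to the methylene carbon C9, while the other methylene carbon, C8, is joined to C1. On the carbonyl side, the two atoms on offer are C6 and O3.

Here is the meta pairing, with labels: `C[C:4]([CH:1]=[CH2:8])=[CH2:9].c1cc(C[CH:6]=[O:3])ccn1>>C[C:4]1=[CH:1][CH2:8][O:3][C@H:6](Cc2ccncc2)[CH2:9]1`. C9-C6 forms and C8-O3 forms. Now the para pairing: `C[C:4]([CH:1]=[CH2:8])=[CH2:9].c1cc(C[CH:6]=[O:3])ccn1>>C[C:4]1=[CH:1][CH2:8][C@@H:6](Cc2ccncc2)[O:3][CH2:9]1`. This time C8-C6 forms and C9-O3 forms. Each drawing closes a six-membered ring with one oxygen in it. In both, C4-C1 rises to a double bond, and C9-C4, C1-C8 and C6-O3 drop to single bonds.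

The second difference is the shape. At each transition state the reacting atoms form a ring of six atoms, and each pairing has an endo and an exo path. That gives you endo meta, exo para, endo para and exo meta. So what is open? How high is each barrier? Do the two meta paths stand apart? How do the new bonds compare at each transition state?

Start with the bonds, and one convention: by bond order is meant the Wiberg bond order in the IAO basis, by charge the IAO charge, at B3LYP-D3(BJ)/def2-SVP. How far along are the paths at the saddle point? On the endo meta path, the two forming bonds have made 41% of their change in bond order on average at the transition state of the endo meta path. For exo para, the two forming bonds have made 41% of their change in bond order on average at the transition state of the exo para path, with a synchronicity of 0.86 at the transition state of the exo para path. Across the set, the transition state is central in all four paths.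

Now the energies, in this setting: the setting, unless another is named: electronic energy, ωB97M-V/def2-TZVP//B3LYP-D3(BJ)/def2-SVP, the gas phase, with a barrier measured from the separated molecules. In the calculation the four paths line up in rising order of the barrier in electronic energy above the separated molecules at ωB97M-V/def2-TZVP//B3LYP-D3(BJ)/def2-SVP in the gas phase: the exo meta path, 23.5 kcal/mol, and the endo meta path, 24.0 kcal/mol, and the endo para path, 24.2 kcal/mol, about the same; the exo para path, 25.8 kcal/mol. What about the two meta paths? The barrier in electronic energy above the separated molecules at ωB97M-V/def2-TZVP//B3LYP-D3(BJ)/def2-SVP in the gas phase of the endo meta path and that of the exo meta path lie 0.5 kcal/mol apart, which counts as about the same. Accordingly, the exo meta path and the endo meta path lie too close to name a winner. Turn to exo para: the barrier in electronic energy above the separated molecules at ωB97M-V/def2-TZVP//B3LYP-D3(BJ)/def2-SVP in the gas phase of the exo para path lies 2.3 kcal/mol above that of the exo meta path. And where do the paths end? In rising order of the reaction energy in electronic energy between the separate, relaxed molecules of the two sides at ωB97M-V/def2-TZVP//B3LYP-D3(BJ)/def2-SVP in the gas phase: the endo para path, -29.9 kcal/mol, and the exo para path, -29.9 kcal/mol, and the endo meta path, -29.8 kcal/mol, and the exo meta path, -29.7 kcal/mol, about the same.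

What sets the transition states apart? Take the new bonds. Which one has come further on the exo meta path? At the transition state of the exo meta path, C9-C6 is further along than C8-O3. And on the endo para path? At the transition state of the endo para path, C9-O3 is less advanced than C8-C6.

Then look at the two methylene ends of the diene. The exo meta path shows -0.30 e on C9 at the transition state of the exo meta path and -0.13 e on C8. The exo para path shows -0.29 e on C8 at the transition state of the exo para path and -0.13 e on C9.

One last look at the barriers. The exo meta path has a 17.5 kcal/mol barrier in electronic energy above the separated molecules at B3LYP-D3(BJ)/def2-SVP in the gas phase on the exo meta path. The endo meta path has an 18.0 kcal/mol barrier in electronic energy above the separated molecules at B3LYP-D3(BJ)/def2-SVP in the gas phase on the endo meta path. The endo para path has a 17.3 kcal/mol barrier in electronic energy above the separated molecules at B3LYP-D3(BJ)/def2-SVP in the gas phase on the endo para path. The exo para path has a 19.3 kcal/mol barrier in electronic energy above the separated molecules at B3LYP-D3(BJ)/def2-SVP in the gas phase on the exo para path.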